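`C/[CH:2]=[CH:8]/[CH:6]=[CH:5]/CO.N#C/[CH:7]=[CH:1]/Cl>>C[C@@H:2]1[CH:8]=[CH:6][C@H:5](CO)[C@@H:1](Cl)[C@@H:7]1C#N`

`CO/[CH:5]=[CH:6]/[CH:8]=[CH:2]/C.N#C/[CH:7]=[CH:1]/Cl>>CO[C@H:5]1[CH:6]=[CH:8][C@@H:2](C)[C@@H:7](C#N)[C@@H:1]1Cl`

The two reactions drawn here belong to one class: read from left to right, each is a Diels-Alder reaction.

Both the hydroxymethyl member and the methoxy member use the same partner on one side: a two-carbon alkene, with C7 double-bonded to C1, a cyano group on C7 and a chlorine on C1. On the other side stands a diene, a four-carbon run C2, C8, C6, C5 with double bonds at C2-C8 and C6-C5 and a methyl group on C2. The bond changes are shared as well. Two bonds form, C2-C7 and C5-C1, and nothing breaks outright. Inside the diene, C8-C6 rises to a double bond, while C2-C8 drops to a single bond and C6-C5 drops to a single bond. In the alkene partner, C7-C1 drops to a single bond.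

The one group that changes sits on C5, an atom that gains a new bond. In the hydroxymethyl member, C5 carries a methylene carbon bearing a hydroxyl group; in the methoxy member, C5 carries an oxygen, and that oxygen bears a methyl group.

Each product is a six-membered carbon ring, C2, C8, C6, C5, C1, C7, with its double bond at C8-C6. Every group stays on its carbon, and the four ring carbons that carry them are drawn with defined stereochemistry.

A barrier means, for both members, the height above the separated molecules; both levels use one set of geometries, optimised at B3LYP-D3(BJ)/def2-SVP; at 1.0 kcal/mol or less a gap counts as too close to call; the barriers are given in electronic energy, in the gas phase.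

At B3LYP-D3(BJ)/def2-SVP, the hydroxymethyl member has a barrier of 12.0 kcal/mol and the methoxy member one of 13.9 kcal/mol; the gap is 1.9 kcal/mol, and the lower barrier is the hydroxymethyl member's.

At B3LYP-D3(BJ)/def2-TZVP the barrier is 16.1 kcal/mol for the hydroxymethyl member and 17.5 kcal/mol for the methoxy member; between the two lies a gap of 1.4 kcal/mol, the hydroxymethyl member being the lower.

The hydroxymethyl member's barrier moves by +4.1 kcal/mol from B3LYP-D3(BJ)/def2-SVP to B3LYP-D3(BJ)/def2-TZVP, the methoxy member's by +3.6 kcal/mol; the methoxy member's barrier less the hydroxymethyl member's makes a gap of +1.9 kcal/mol before the change and of +1.4 kcal/mol after, a move of 0.5 kcal/mol.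

Taking the counted pairs of the class together, 3,505 pairs of 3,749 reactions, a barrier's move has a median size of 4.1 kcal/mol, a gap's move one of 0.3 kcal/mol, and eight of ten gaps move by no more than 0.7 kcal/mol; the order that is called at B3LYP-D3(BJ)/def2-SVP, in 2,051 pairs, stands at B3LYP-D3(BJ)/def2-TZVP in 1,809, is turned round in 2 and is too close to call in 240; the count takes in this pair too.

Where a further pair of the class comes in, the gap at B3LYP-D3(BJ)/def2-TZVP is usually found within 0.7 kcal/mol of the gap at B3LYP-D3(BJ)/def2-SVP; a single barrier is another matter: its median move, 4.1 kcal/mol, is at least twice the gap's, 0.3 kcal/mol; how true either level is lies outside these numbers.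

With 0.5 kcal/mol, the move of this pair's gap lies within the allowance of 0.7 kcal/mol; the pair's order holds: the hydroxymethyl member has the lower barrier at B3LYP-D3(BJ)/def2-SVP and at B3LYP-D3(BJ)/def2-TZVP.

How often such an estimate holds was counted on some computed cases of the class; for further cases it may hold less often.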